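`COC(=O)C[N+:2]([BH-:3](C)C)=[C:6](C)C`

What happens to the barrier of this hydrogen shift when the group on N2 is changed?

Let us take it slowly. One position varies, the group on N2, and four groups are tried there: (methoxycarbonyl)methyl, methoxymethyl, ethyl and 3-furyl. Here is one of them in full, drawn before we talk about any energy: `COC(=O)C[N+:2]([BH-:3](C)C)=[C:6](C)C>>COC(=O)C[N:2]([B:3](C)C)[CH:6](C)C`. Read the left side atom by atom. N2 carries a formal plus charge and has three neighbours: the varied group, B3 and C6, with a double bond to C6. B3 carries a formal minus charge and holds two methyl groups and H3. C6 holds two methyl groups. On the right side, the former H3 sits on C6 and both formal charges are gone. H3-C6 forms and B3-H3 breaks in the same step, and C6-N2 drops to a single bond. All four reactions share this change.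

Now look at the other three reactants: `COC[N+:2]([BH-:3](C)C)=[C:6](C)C`, `CC[N+:2]([BH-:3](C)C)=[C:6](C)C` and `C[BH-:3](C)[N+:2](=[C:6](C)C)c1ccoc1`. The atom that joins the varied group to the rest is one bond from N2, and two bonds from B3 and from C6. In the (methoxycarbonyl)methyl, methoxymethyl and ethyl groups, that atom is a methylene carbon. These three differ in what the methylene carries: an ester group, a methoxy oxygen or a methyl group. The 3-furyl group stands apart as drawn: a carbon of a five-membered ring containing one oxygen is bound to N2.

That leaves two open questions. How high is the barrier for each group, and which other quantity changes from one group to the next along with it?

One convention comes before the numbers: unless something else is named, an energy here is an electronic energy at ωB97M-V/def2-TZVP on geometries from B3LYP-D3(BJ)/def2-SVP in the gas phase, and a barrier is counted from the reactant at its lowest located minimum. In the calculation, the four groups line up in rising order of the barrier in electronic energy above the reactant at its lowest located minimum at ωB97M-V/def2-TZVP//B3LYP-D3(BJ)/def2-SVP in the gas phase: the (methoxycarbonyl)methyl member, 23.6 kcal/mol, and the methoxymethyl member, 23.8 kcal/mol, about the same; the ethyl member, 25.1 kcal/mol, and the 3-furyl member, 25.4 kcal/mol, about the same. Across the series the calculation finds a range of 1.8 kcal/mol between the lowest and the highest value of the barrier in electronic energy above the reactant at its lowest located minimum at ωB97M-V/def2-TZVP//B3LYP-D3(BJ)/def2-SVP in the gas phase in the series.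

Now the reaction energies. In rising order of the reaction energy in electronic energy between the reactant and the product, each at its lowest located minimum at ωB97M-V/def2-TZVP//B3LYP-D3(BJ)/def2-SVP in the gas phase: the 3-furyl member, -32.8 kcal/mol, and the methoxymethyl member, -32.1 kcal/mol, about the same; the (methoxycarbonyl)methyl member, -30.7 kcal/mol, and the ethyl member, -29.7 kcal/mol, about the same.

Next comes the saddle point itself. How far has each bond come there? Bond orders are Wiberg bond orders in the IAO basis, at B3LYP-D3(BJ)/def2-SVP. The transition state is early in all four members. For the distances, the optimised structures show H3-C6 at 1.90 Å and B3-H3 at 1.27 Å at the transition state of the (methoxycarbonyl)methyl member, and H3-C6 at 1.91 Å and B3-H3 at 1.27 Å at the transition state of the methoxymethyl member. The remaining two groups show H3-C6 at 1.88 Å and B3-H3 at 1.27 Å at the transition state of the ethyl member, and H3-C6 at 1.90 Å and B3-H3 at 1.26 Å at the transition state of the 3-furyl member. Turning to bond order, the two forming and breaking bonds have made 16% of their change in bond order on average at the transition state of the ethyl member, and the two forming and breaking bonds have made 15% of their change in bond order on average at the transition state of the 3-furyl member.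

How evenly do the two bonds change? The calculation assigns a synchronicity of 0.79 at the transition state of the (methoxycarbonyl)methyl member and a synchronicity of 0.78 at the transition state of the methoxymethyl member. Beside these stand a synchronicity of 0.77 at the transition state of the ethyl member and a synchronicity of 0.76 at the transition state of the 3-furyl member.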